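`C[C:2](=[S:5])[O:4][c:1]1cccc(-c2cc(F)cc(F)c2)c1`

C1-S5 has to be made and C1-O4 has to be broken, and the drawing of the step is the only thing to take as given: `C[C:2](=[S:5])[O:4][c:1]1cccc(-c2cc(F)cc(F)c2)c1>>C[C:2]([S:5][c:1]1cccc(-c2cc(F)cc(F)c2)c1)=[O:4]`. The step drawn here, read from left to right, is a 1,3 shift of an aryl group from oxygen to sulfur in O-aryl thiono compounds.

Read the two sides slowly and check them atom by atom. On the left C1, a ring carbon of the aryl group, is bonded to O4; on the right the same carbon is bonded to S5. C2 carries a methyl group on both sides and stays bonded to both O4 and S5 on both sides. Between the two drawings, O4-C2 rises to a double bond and C2-S5 drops to a single bond. The aryl group that moves carries a second six-membered ring with two fluorine atoms, and nothing in that second ring changes in the drawing.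

The drawing leaves open what a sceptic wants to see: where the transition state lies on the path, how high it stands, and what the atoms around C1 do on the way. Numbers need terms before they can be tested: unless something else is named, an energy here is an electronic energy at B3LYP-D3(BJ)/def2-SVP in the gas phase and a barrier is counted from the minimum at the reactant end of the path, and the bond orders are of Wiberg's kind, in the IAO basis.

So start with the atoms around C1: how far off is S5, and how much bond does O4 keep at the first point worth checking? Once 3% of the stretch of the path in which the bonds change lies behind, the electronic energy at B3LYP-D3(BJ)/def2-SVP in the gas phase has come to 16.3 kcal/mol above the minimum at the reactant end of the path; C1-S5 measures 2.59 Å (bond order 0.07), C1-O4 measures 1.46 Å (0.90).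

Where on that stretch does the transition state lie? 50% of the stretch of the path in which the bonds change lies before the transition state. And what do C1-S5 and C1-O4 look like at that place? Once 50% of the stretch of the path in which the bonds change lies behind, the electronic energy at B3LYP-D3(BJ)/def2-SVP in the gas phase has come to 41.8 kcal/mol above the minimum at the reactant end of the path; C1-S5 measures 2.29 Å (bond order 0.54), C1-O4 measures 1.87 Å (0.43). Is that early, late or something between? Early or late is judged here by the bond orders: on average the two forming and breaking bonds have come 54% of their way at the transition state (early under 40%, late over 60%), which makes it central; the place on the way, in per cent of the stretch, is a second measure.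

How high is it, and what does a second level of theory make of the height? The climb comes out as a barrier that comes to 41.8 kcal/mol in electronic energy above the minimum at the reactant end of the path at B3LYP-D3(BJ)/def2-SVP in the gas phase. Beside it stands a barrier that comes to 43.5 kcal/mol in electronic energy above the minimum at the reactant end of the path at ωB97M-V/def2-TZVP//B3LYP-D3(BJ)/def2-SVP in the gas phase.

One more check on S5 and O4: how do they stand to C1 beyond the transition state? Once 76% of the stretch of the path in which the bonds change lies behind, the electronic energy at B3LYP-D3(BJ)/def2-SVP in the gas phase has come to 29.8 kcal/mol above the minimum at the reactant end of the path; C1-S5 measures 2.12 Å (bond order 0.86), C1-O4 measures 2.11 Å (0.12). Even so, the point at 76% of that stretch is not the path's end: its energy stands 40.4 kcal/mol above the minimum at the product end of the path. The calculation gives a reaction energy that comes to -10.6 kcal/mol in electronic energy between the minima at the two ends of the path at B3LYP-D3(BJ)/def2-SVP in the gas phase.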